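The two partners are `O=[C:5]=[CH2:1]` and `C=[CH:3][C:9](=O)C#N`. In the first, the methylene carbon C1 is doubly bonded to C5, and C5 carries a doubly bonded oxygen. In the second, C9 is a carbonyl carbon that holds a cyano group on one side and the vinyl carbon C3 on the other. The product is `C=[CH:3][C:5](=O)[CH2:1][C:9](=O)C#N`, in which the two carbons of the first partner stand between C3 and C9.

Which bonds have to change? C1-C9 forms, C5-C3 forms, and C9-C3 breaks. C1-C5 drops to a single bond. The four reacting atoms C1, C5, C3 and C9 make up a ring of four atoms at the transition state.

What would one expect from the structures alone? The forecaster reasoned that C1 would act as the nucleophilic end of its molecule and that C9 would be a good electrophile because of the cyano group. It reasoned that C1 should therefore reach C9 before anything else happens. The forecaster pictured the vinyl carbon C3 moving over to C5 only once that new bond was largely made, so that the path would run in two stages over a single saddle. The forecaster thought that the transition state should lie near the middle of the path. It reasoned that a four-centre exchange that breaks a carbon-carbon bond with no catalyst should be costly, and it guessed the barrier on those grounds.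

Two conventions are needed for the walk along the path. On the energies: unless something else is named, an energy here is an electronic energy at B3LYP-D3(BJ)/def2-SVP in the gas phase, and a barrier is counted from the complex of the two partners. On the bonds: the bond orders are of Wiberg's kind, in the IAO basis.

Where do the four atoms stand at the reactant end of the stretch? There the thing to look at is the distance from C1 to C9 beside that from C5 to C3. In the calculation, 2% into the stretch of the path in which the bonds change, the electronic energy at B3LYP-D3(BJ)/def2-SVP in the gas phase stands at 15.3 kcal/mol above the complex of the two partners; C1-C9 is 2.29 Å long (bond order 0.12), C5-C3 is 2.70 Å long (0.01), C9-C3 is 1.49 Å long (1.00).

Where is the top? The calculation finds that the transition state lies at 55% of the stretch of the path in which the bonds change. As to its position: the blind forecast that the transition state would be central holds: judged by how far the bond changes have come, the transition state is central.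

What does the product side look like? Here the bond to watch is the old link between C9 and C3, set beside the two new ones. Past the top, 74% into the stretch of the path in which the bonds change, the electronic energy at B3LYP-D3(BJ)/def2-SVP in the gas phase stands at 41.6 kcal/mol above the complex of the two partners; C1-C9 is 1.56 Å long (bond order 0.90), C5-C3 is 1.75 Å long (0.71), C9-C3 is 1.94 Å long (0.35).

In what sequence do the two new bonds come? The midpoints of the changes speak to this: C1-C9 reaches half of its change at 30% of the stretch of the path in which the bonds change, while C5-C3 reaches half of its change at 63% of that stretch. The blind forecast that C1-C9 would change before C5-C3 along the path holds: along the path C5-C3 lags behind C1-C9.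

And the bond that is given up? For it, C9-C3 reaches half of its change at 66% of the stretch of the path in which the bonds change, and along the path C1-C9 changes before C9-C3.

Does the path divide into separate parts? Regarding its shape, the blind forecast that the path would run in two stages does not hold: along the path the bonds change in one stage.

How high is the top? The path's own level yields a barrier in electronic energy above the complex of the two partners at B3LYP-D3(BJ)/def2-SVP in the gas phase that comes to 54.1 kcal/mol. A single-point energy on the same geometries leads to a barrier in electronic energy above the complex of the two partners at ωB97M-V/def2-TZVP//B3LYP-D3(BJ)/def2-SVP in the gas phase that comes to 53.2 kcal/mol. For the height, the blind forecast of 38.0 kcal/mol for the barrier in electronic energy above the complex of the two partners at B3LYP-D3(BJ)/def2-SVP in the gas phase was 16.1 kcal/mol too low.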